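`C[C:7]([O:3][CH2:4][C:5](c1ccccc1)=[CH2:2])=[S:9]`

A methyl group sits on C7, the carbon that bears both sulfur and oxygen, and a phenyl group sits on C5, the middle carbon of the three-carbon unit C4, C5 and C2, in the step drawn as `C[C:7]([O:3][CH2:4][C:5](c1ccccc1)=[CH2:2])=[S:9]>>C[C:7](=[O:3])[S:9][CH2:2][C:5](c1ccccc1)=[CH2:4]`. The step drawn here, read from left to right, is a [3,3] rearrangement of an O-allylic thiono compound to the S-allylic thiolo compound, drawn as one step.

The reactant, `[CH2:2]=[C:5]([CH2:4][O:3][C:7](C)=[S:9])c1ccccc1`, is an open chain: C7 holds a double bond to S9 and a single bond to O3, O3 is joined to the methylene carbon C4, and C4 is attached to C5, whose double bond runs to the terminal methylene carbon C2. The product, `[CH2:4]=[C:5]([CH2:2][S:9][C:7](C)=[O:3])c1ccccc1`, is an open-chain isomer of the reactant, with sulfur as the linking atom and oxygen as the doubly bonded atom on C7. Its new bond is S9-C2, which joins the sulfur atom to the alkene terminus of the reactant. O3-C4 breaks, and C4 becomes the terminal methylene carbon of the product. C7-O3 rises to a double bond and S9-C7 drops to a single bond. C4-C5 rises to a double bond and C5-C2 drops to a single bond. The two substituted atoms, C7 and C5, lie outside both S9-C2 and O3-C4.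

A reaction energy is the difference between the reactant and the product, each at its lowest located minimum; both levels are run on one set of geometries, from B3LYP-D3(BJ)/def2-SVP; electronic energies in the gas phase are used throughout. For this step the calculation gives a reaction energy of -12.5 kcal/mol at B3LYP-D3(BJ)/def2-SVP and of -13.5 kcal/mol at ωB97M-V/def2-TZVP: a shift of -1.0 kcal/mol. Over 344 counted steps of this class, the shift has its median at -1.3 kcal/mol; -1.9 kcal/mol to -0.8 kcal/mol holds eight of ten; among those counted, this step lies inside that span. With a further step of this class in hand, the reaction energy at ωB97M-V/def2-TZVP is estimated as the one at B3LYP-D3(BJ)/def2-SVP less 1.3 kcal/mol, allowing 0.6 kcal/mol, that span's farthest reach from its median; what the margin covers is the shift's spread among the counted steps, not the error of either level. Applied to this step, the rule turns -12.5 kcal/mol into -13.8 kcal/mol (less 1.3 kcal/mol); the calculation at ωB97M-V/def2-TZVP has -13.5 kcal/mol, a gap of 0.3 kcal/mol, inside the margin.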